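In `COc1ccc(/[CH:5]=[N+:1](/C)[O-:6])cc1.FC[C:2]#[CH:7]>>COc1ccc([C@H:5]2[N:1](C)[O:6][C:2](CF)=[CH:7]2)cc1`, C5 carries one hydrogen and a benzene ring with a methoxy group in the para position, and it is doubly bonded to N1. N1 bears a methyl group and O6, with a formal positive charge on N1 and a formal negative charge on O6. On the alkyne, C7 is the terminal carbon and carries a hydrogen, while its neighbour C2 carries the fluoromethyl group. Reading the two sides against each other, two bonds form: C5-C7 and O6-C2. C5-N1 drops to a single bond, and the triple bond C7-C2 is drawn as a double bond in the product. The product holds a five-membered ring of C5, N1, O6, C2 and C7, with the aryl group on C5 and the fluoromethyl group on C2.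

The step drawn here, read from left to right, is a 1,3-dipolar cycloaddition of a nitrone to an alkyne.

The saddle point and the minima on both sides were optimised at B3LYP-D3(BJ)/def2-SVP, the level of the geometry. At that saddle point the reacting atoms C5, N1, O6, C2 and C7 form a ring of five atoms. PBE0-D3(BJ)/def2-SVP and ωB97M-V/def2-TZVP enter as single points on those geometries. How high does the saddle point stand above the separated molecules at each of these three levels? By how much, and which way, does each single-point level shift the barrier? What reaction energy belongs to each level?

Energies are given in electronic energy at B3LYP-D3(BJ)/def2-SVP in the gas phase and a barrier is counted from the separated molecules, unless something else is named. The shifts come ahead of the barriers themselves. In the calculation, going from B3LYP-D3(BJ)/def2-SVP to PBE0-D3(BJ)/def2-SVP//B3LYP-D3(BJ)/def2-SVP, in electronic energy in the gas phase, lowers the barrier, counted from the separated molecules, by 1.6 kcal/mol. For the third level, going from B3LYP-D3(BJ)/def2-SVP to ωB97M-V/def2-TZVP//B3LYP-D3(BJ)/def2-SVP, in electronic energy in the gas phase, raises the barrier, counted from the separated molecules, by 4.2 kcal/mol.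

The barriers stand in the same order of levels. The level of the geometry yields a barrier of 8.7 kcal/mol above the separated molecules, in electronic energy at B3LYP-D3(BJ)/def2-SVP in the gas phase. Next comes a barrier of 7.1 kcal/mol above the separated molecules, in electronic energy at PBE0-D3(BJ)/def2-SVP//B3LYP-D3(BJ)/def2-SVP in the gas phase. The third value is a barrier of 12.9 kcal/mol above the separated molecules, in electronic energy at ωB97M-V/def2-TZVP//B3LYP-D3(BJ)/def2-SVP in the gas phase.

The question now turns from the saddle point to the two ends of the step, the separate reactants and the product with its new ring. The level of the geometry assigns the step a -45.3 kcal/mol reaction energy between the separate, relaxed molecules of the two sides, in electronic energy at B3LYP-D3(BJ)/def2-SVP in the gas phase. Next stands a -53.0 kcal/mol reaction energy between the separate, relaxed molecules of the two sides, in electronic energy at PBE0-D3(BJ)/def2-SVP//B3LYP-D3(BJ)/def2-SVP in the gas phase. The third level assigns it a -47.6 kcal/mol reaction energy between the separate, relaxed molecules of the two sides, in electronic energy at ωB97M-V/def2-TZVP//B3LYP-D3(BJ)/def2-SVP in the gas phase.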